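`O=CCC[C:5](CCC=O)=[O+:2][O-:3].[NH3:8]`

Two identical chains sit on the reacting carbon C5, each made of two methylene groups and ending in an aldehyde group, as the reaction drawn here shows: `O=CCC[C:5](CCC=O)=[O+:2][O-:3].[NH3:8]>>O=CCC[C:5](CCC=O)([O:2][OH:3])[NH2:8]`. As drawn, from left to right, this step is an addition of an N-H bond across a carbonyl oxide. On the left stand two molecules. The first, `O=CCC[C:5](CCC=O)=[O+:2][O-:3]`, has C5 joined to O2 by a double bond; O2 bears a formal positive charge and carries O3, which bears a formal negative charge and has no hydrogen. C5 has no hydrogen either, and its neighbours are O2 and the two chain carbons. The second molecule is ammonia, `[NH3:8]`, whose nitrogen N8 holds three hydrogens, one of them named H8. On the right stands a single molecule, `[NH2:8][C:5](CCC=O)(CCC=O)[O:2][OH:3]`, with no formal charge on any atom. The new bonds are C5-N8 and O3-H8, and the bond that is gone is N8-H8: H8 passes from N8 to O3. C5-O2 drops to a single bond. In the product C5 carries four single bonds: to the amino group of N8, to O2 and to the two chains. O2 and O3 make up a hydroperoxide group, with H8 at its end. The energies are electronic, in the gas phase; both levels are run on one set of geometries, from B3LYP-D3(BJ)/def2-SVP; a reaction energy is the difference between the separate, relaxed molecules of the two sides. At M06-2X/def2-TZVP this step's reaction energy is -43.3 kcal/mol; at ωB97M-V/def2-TZVP it is -41.2 kcal/mol; that is a shift of +2.1 kcal/mol. Over 41 counted steps of this class, shifts run from +0.4 kcal/mol to +1.6 kcal/mol in eight cases of ten, with a median of +0.9 kcal/mol; not among those counted, this step lies over that span. With a further step of this class in hand, the reaction energy at ωB97M-V/def2-TZVP is estimated as the one at M06-2X/def2-TZVP plus 0.9 kcal/mol, usually to within 0.7 kcal/mol, that span's farthest reach from its median; such a margin covers the move from one level to the other and says nothing of the error left at the second; in this class the margin exceeds half of the median shift (0.7 kcal/mol against 0.9 kcal/mol): eight of ten counted steps shift the same way, by anything from +0.4 kcal/mol to +1.6 kcal/mol, so the rule gives the direction rather than the size. Applied to this step, the rule turns -43.3 kcal/mol into -42.4 kcal/mol (plus 0.9 kcal/mol); at ωB97M-V/def2-TZVP the calculation gives -41.2 kcal/mol; the difference, 1.2 kcal/mol, is outside the margin; taken over unchanged, the value at M06-2X/def2-TZVP would lie 2.1 kcal/mol from the one at ωB97M-V/def2-TZVP.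

How often such an estimate holds was counted on some computed cases of the class; for further cases it may hold less often.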